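`CC(=O)c1cc[c:6]([N:5]=[N+:8]=[N-:4])[n:7]n1`

We have one bond to make, N7-N4, and no bond to break in the step on the board, `CC(=O)c1cc[c:6]([N:5]=[N+:8]=[N-:4])[n:7]n1>>CC(=O)c1cc[c:6]2[n:5][n:8][n:4][n:7]2n1`. The step drawn here, read from left to right, is an azide-tetrazole ring closure. Let us read the left side atom by atom. The six-membered ring holds four carbons and two neighbouring nitrogens. N7 is one of these nitrogens, and it sits next to C6. The acetyl group stands on the carbon next to the other ring nitrogen, and it is drawn alike on both sides of the arrow. N5 hangs on C6, and the chain runs from N5 through N8 to N4, its end atom. N8 carries a formal plus charge and N4 a formal minus charge.

Now the right side. The formal charges are gone from the drawing. The end of the chain is tied to a ring atom, so the chain and the ring have become one fused system. The atoms C6, N5, N8, N4 and N7 make up the new ring. The product therefore holds a five-membered ring fused to the six-membered ring.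

We want three things from the calculation: the place of the transition state, the height of the climb and the state of the new bond along the way. We agree on our terms at the outset: barriers are counted from the minimum at the reactant end of the path; unless something else is named they are given in electronic energy, in the gas phase, at B3LYP-D3(BJ)/def2-SVP. Likewise, by bond order is meant the Wiberg bond order in the IAO basis, by charge the IAO charge.

Let us keep our eyes on N7-N4. 26% into the stretch of the path in which the bonds change, the electronic energy at B3LYP-D3(BJ)/def2-SVP in the gas phase stands at 18.3 kcal/mol above the minimum at the reactant end of the path; N7-N4 is 2.19 Å long (bond order 0.27).

Where does the transition state lie? The transition state lies at 36% of the stretch of the path in which the bonds change.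

How high is the climb to it? The calculation finds a barrier in electronic energy above the minimum at the reactant end of the path at B3LYP-D3(BJ)/def2-SVP in the gas phase that comes to 18.7 kcal/mol. Beside it stands a barrier in electronic energy above the minimum at the reactant end of the path at ωB97M-V/def2-TZVP//B3LYP-D3(BJ)/def2-SVP in the gas phase that comes to 19.4 kcal/mol.

How far has the bond change come at that saddle point? Judged by how far the bond change has come at the transition state, 28% (under 40% early, over 60% late), the transition state is early; the per cent of the stretch says where it lies on the way, which is another measure. The path has a single stage.

We now return to N4 and N7, and to the bond between them. 49% into the stretch of the path in which the bonds change, the electronic energy at B3LYP-D3(BJ)/def2-SVP in the gas phase stands at 18.0 kcal/mol above the minimum at the reactant end of the path; N7-N4 is 1.95 Å long (bond order 0.50). At 49% of that stretch the path is not yet at its end: the energy there lies 21.6 kcal/mol above the minimum at the product end of the path. The calculation gives a -3.6 kcal/mol reaction energy in electronic energy between the minima at the two ends of the path at B3LYP-D3(BJ)/def2-SVP in the gas phase.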